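Question: which atoms of this step join in new bonds, which bonds are lost, and what does each reacting atom carry as drawn?

Answer: the groups on and next to the reacting atoms can be read from the drawn reaction, `C/[N:9]=[N+:3](\C)[N-:8]C(=O)C(F)(F)F.C[C:7](CC#N)=[CH2:5]>>C[N:9]1[N:3](C)[N:8](C(=O)C(F)(F)F)[C@:7](C)(CC#N)[CH2:5]1`.

As drawn, from left to right, this step is a 1,3-dipolar cycloaddition of an azimine to an alkene.

The left side holds two molecules. The azimine `C/[N:9]=[N+:3](\C)[N-:8]C(=O)C(F)(F)F` is an open chain of three nitrogens, N9, N3 and N8, and each of them bears a substituent. N9 carries a methyl group and is drawn double-bonded to N3. N3 is the middle atom of the chain, has the formal positive charge and carries another methyl group. N8 has the formal negative charge and carries a trifluoroacetyl group, attached through its carbonyl carbon. The alkene `C[C:7](CC#N)=[CH2:5]` has two unlike ends. C5 is a methylene end with two hydrogens. C7 carries a methyl group and a cyanomethyl group, whose methylene stands between C7 and the cyano group.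

The right side holds one molecule, `C[N:9]1[N:3](C)[N:8](C(=O)C(F)(F)F)[C@:7](C)(CC#N)[CH2:5]1`. It is a neutral five-membered ring of three nitrogens and two carbons. Two bonds form: N9-C5 and N8-C7. N9-N3 drops to a single bond, and C5-C7 drops to a single bond. The formal charges on N3 and N8 are gone. C5 is a ring methylene between N9 and C7. C7 is bonded to N8, C5, its methyl group and its cyanomethyl group, and the product is drawn with one defined configuration at that carbon.

One set of geometries, optimised at B3LYP-D3(BJ)/def2-SVP, serves both levels; all energies are electronic energies in the gas phase; a reaction energy is the difference between the separate, relaxed molecules of the two sides.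

This step's reaction energy is -43.4 kcal/mol at M06-2X/def2-TZVP and -45.9 kcal/mol at ωB97M-V/def2-TZVP: the reaction energy shifts by -2.5 kcal/mol.

For this class (232 counted steps), the median shift is -2.1 kcal/mol and eight of ten fall between -2.6 kcal/mol and -1.2 kcal/mol; among those counted, this step lies inside that span.

With a further step of this class in hand, the estimate of the reaction energy at ωB97M-V/def2-TZVP is the value at M06-2X/def2-TZVP less 2.1 kcal/mol, usually to within 0.9 kcal/mol (how far the span above reaches from its median); that margin is on the change of level alone.

This step by the rule: -43.4 kcal/mol less 2.1 kcal/mol comes to -45.5 kcal/mol; the calculation at ωB97M-V/def2-TZVP has -45.9 kcal/mol; the difference, 0.4 kcal/mol, is inside the margin.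

How often such an estimate holds was counted on some computed cases of the class; for further cases it may hold less often.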